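Question: for the step `CC(C)[N:6]=[N+:5]=[N-:9].CN(C)[CH:7]=[CH2:8]>>CC(C)[N:6]1[N:5]=[N:9][C@H:7](N(C)C)[CH2:8]1`, how high is the barrier, and from what is it counted?

An isopropyl group sits on N6 of the azide, and N5 stands between N6 and the terminal N9. A dimethylamino group sits on C7 of the alkene, and C8 is a methylene end. Two bonds form, N6-C8 and N9-C7, and they close a ring of five atoms. N6-N5 and C8-C7 each drop to a single bond.

As drawn, from left to right, this step is a 1,3-dipolar cycloaddition of an azide to an alkene.

From the structures one would expect the dimethylamino group to push electron density onto C8, and that would make C8 the nucleophilic end of the alkene. The forecaster reasoned that N9 should be the electrophilic site of the azide and N6 the nucleophilic one. It concluded that pairing N6 with C8 and N9 with C7 went against the simple charge-controlled pairing. The forecaster expected a barrier somewhat above that of the best approach of these partners, but it thought the polarity difference should keep their interaction strong. The forecaster reasoned that one alkene pi bond and the cumulated azide would give way to two new sigma bonds. That change should release energy.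

For the numbers, the level is ωB97M-V/def2-TZVP//B3LYP-D3(BJ)/def2-SVP in the gas phase, the energies are given in electronic energy and a barrier is counted from the separated molecules, unless something else is named. The bare electronic energy gives a barrier of 24.4 kcal/mol at ωB97M-V/def2-TZVP//B3LYP-D3(BJ)/def2-SVP in the gas phase, in electronic energy, above the separated molecules. The blind forecast of 19.0 kcal/mol for the barrier in electronic energy above the separated molecules at ωB97M-V/def2-TZVP//B3LYP-D3(BJ)/def2-SVP in the gas phase turned out 5.4 kcal/mol too low.

Zero-point energy is the next term, with a barrier of 25.4 kcal/mol at ωB97M-V/def2-TZVP//B3LYP-D3(BJ)/def2-SVP in the gas phase, in electronic energy with zero-point energy, above the separated molecules. Enthalpy comes next, with a barrier of 24.8 kcal/mol at ωB97M-V/def2-TZVP//B3LYP-D3(BJ)/def2-SVP in the gas phase, in enthalpy, above the separated molecules. The harmonic treatment of free energy shows a barrier of 37.8 kcal/mol at ωB97M-V/def2-TZVP//B3LYP-D3(BJ)/def2-SVP in the gas phase, in free energy (harmonic, 1 atm), above the separated molecules. Treating the low modes after Grimme yields a barrier of 38.6 kcal/mol at ωB97M-V/def2-TZVP//B3LYP-D3(BJ)/def2-SVP in the gas phase, in free energy (low modes after Grimme, 1 atm), above the separated molecules.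

The standard state of a free energy is the reference assigned to each species, and for a dissolved species it is a fixed concentration of solute, where a gas is referred to a fixed pressure. On the molar standard state the harmonic count shows a barrier of 35.9 kcal/mol at ωB97M-V/def2-TZVP//B3LYP-D3(BJ)/def2-SVP in the gas phase, in free energy (harmonic, 1 M), above the separated molecules. The low-mode count on that standard state shows a barrier of 36.7 kcal/mol at ωB97M-V/def2-TZVP//B3LYP-D3(BJ)/def2-SVP in the gas phase, in free energy (low modes after Grimme, 1 M), above the separated molecules.

The count can start from either of two points: the separated molecules or the complex of the two partners. Counted from the complex of the two partners the barrier in electronic energy at B3LYP-D3(BJ)/def2-SVP in the gas phase is 7.1 kcal/mol higher than counted from the separated molecules. One caution: in a basis of this size each partner borrows the other's basis functions once the two are close, which lowers the complex and the transition state by a few kcal/mol against the separated molecules (basis-set superposition). The minimum at the reactant end of the path is that complex. Starting from it, the calculation has a barrier of 29.0 kcal/mol at ωB97M-V/def2-TZVP//B3LYP-D3(BJ)/def2-SVP in the gas phase, in electronic energy, above the complex of the two partners. The free-energy count from the same point shows a barrier of 32.3 kcal/mol at ωB97M-V/def2-TZVP//B3LYP-D3(BJ)/def2-SVP in the gas phase, in free energy (harmonic, 1 M), above the complex of the two partners.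

The step ends in the ring. The path shows a -22.1 kcal/mol reaction energy at ωB97M-V/def2-TZVP//B3LYP-D3(BJ)/def2-SVP in the gas phase, in electronic energy, between the minima at the two ends of the path. The same two minima show a -15.8 kcal/mol reaction energy at B3LYP-D3(BJ)/def2-SVP in the gas phase, in electronic energy, between the minima at the two ends of the path. The reaction has a -26.7 kcal/mol reaction energy at ωB97M-V/def2-TZVP//B3LYP-D3(BJ)/def2-SVP in the gas phase, in electronic energy, between the separate, relaxed molecules of the two sides. The blind forecast of -31.0 kcal/mol for the reaction energy in electronic energy between the separate, relaxed molecules of the two sides at ωB97M-V/def2-TZVP//B3LYP-D3(BJ)/def2-SVP in the gas phase turned out 4.3 kcal/mol too low.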